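For the step `COC(=O)[c:4]1[n:3][n:2][cH:6][n:5][n:11]1.CS[C:7]#[C:8]C>>COC(=O)[C@@:4]12[N:3]=[N:2][C@@H:6]([N:5]=[N:11]1)[C:7](SC)=[C:8]2C`, which bonds change, how high is the barrier, and what does the transition state look like?

The forecaster reasoned that the ring would be poor in electrons and that the ester group on C4 would make it poorer still. It thought that the sulfur on C7 would push electrons into the triple bond. The forecaster expected this push to make C8, the carbon with the methyl group, the nucleophilic end of the alkyne. It thought that C7 would tolerate a build-up of positive character. The forecaster mistakenly judged that C4 would be the more electrophilic of the two reacting ring carbons, with C6 bearing only hydrogen, though an ester on C4 makes the far carbon, C6, the more electrophilic one. It concluded that the main orbital interaction would run between C8 and C4. The forecaster expected the C4-C8 bond to be well advanced at the transition state and the C6-C7 bond to lag considerably behind it. It reasoned that the ring would stay intact around C6 until the first bond was largely made. The forecaster pictured a short C4-C8 distance and a clearly longer C6-C7 distance. For the barrier, the forecaster reasoned that the ester group should pull down the empty orbital of the ring and that the sulfur should push up the filled orbital of the alkyne. That pairing should leave a small orbital gap. The alkyne would have to bend, and the forecaster thought that this cost would keep the barrier from vanishing. A strong release of energy and the long second bond should place the transition state early on the path.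

As drawn, from left to right, this step is a Diels-Alder reaction of an azine with an alkyne.

Partner A is `COC(=O)[c:4]1[n:3][n:2][cH:6][n:5][n:11]1`, which bears N2, N3, C4, N5, C6 and N11, and partner B is `C[C:8]#[C:7]SC`, which bears C7 and C8.

The drawing settles the bookkeeping. Two bonds form, C4-C8 and C6-C7, so C4 and C6 end up joined through C8 and C7. C4 and C6 are then linked by three bridges: N3 and N2, N11 and N5, and C8 and C7. The ring bonds C4-N3, C4-N11, N2-C6 and N5-C6 drop to single bonds, while N3-N2 and N11-N5 rise to double bonds. C8-C7, drawn as a triple bond in the alkyne, is drawn as a double bond in the product.

Does the path pass through an intermediate on the way from the partners to the product? The path runs in one stage, and its saddle point carries a single imaginary frequency of 408i cm-1.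

How far apart are the reacting carbons at that saddle point? For the ring carbon with the ester group, the optimised structure has C4-C8 at 2.24 Å at the transition state, beside C4-C8 at 1.51 Å at the product end of the path. The blind forecast of 2.15 Å for C4-C8 at the transition state turned out 0.09 Å too short, which counts as a hit. For the ring carbon with the hydrogen, the calculation finds C6-C7 at 2.18 Å, beside C6-C7 at 1.50 Å at the product end of the path. The blind forecast of 2.45 Å for C6-C7 at the transition state turned out 0.27 Å too long. C6-C7 at the transition state, 2.18 Å, is shorter than C4-C8, 2.24 Å.

Distances are one measure of the bonding, and bond orders are another. Bond orders are Wiberg bond orders in the IAO basis and charges are IAO charges, at B3LYP-D3(BJ)/def2-SVP. The saddle point shows a C4-C8 bond order of 0.30 at the transition state and a C6-C7 bond order of 0.32. C4-C8 has made 30% of its change in bond order, and C6-C7 has made 31% of its change in bond order. The two forming bonds have made 31% of their change in bond order on average. On the position of the saddle point along the path, the blind forecast that the transition state would be early holds: this is an early transition state. C6-C7 and C4-C8 are about equally far along at the transition state. Of the stretching of the two forming bonds in the imaginary mode, C4-C8 makes up 42%, and of the stretching of the two forming bonds in the imaginary mode, C6-C7 makes up 58%.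

The remaining bonds of the reacting system come next. Around C4 the ring bonds show a C4-N11 bond order of 1.23 at the transition state and a C4-N3 bond order of 1.24. Around C6 they show an N5-C6 bond order of 1.25 and an N2-C6 bond order of 1.26. The bonds between nitrogens and the bond between the alkyne carbons show an N11-N5 bond order of 1.60, an N3-N2 bond order of 1.59 and a C8-C7 bond order of 2.34.

Which orbitals face each other across the gap between the partners? The pair to look at consists of the HOMO of partner B at -5.8 eV at B3LYP-D3(BJ)/def2-SVP and the LUMO of partner A at -3.3 eV at B3LYP-D3(BJ)/def2-SVP. The gap from the HOMO of partner B to the LUMO of partner A at B3LYP-D3(BJ)/def2-SVP, 2.5 eV, is smaller than the gap from the HOMO of partner A to the LUMO of partner B at B3LYP-D3(BJ)/def2-SVP, 7.0 eV. Partner B has given up 0.15 e of charge at the transition state, and partner A has taken up 0.15 e of charge at the transition state.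

The last question is the energy. Unless something else is named, an energy here is an electronic energy with zero-point energy at ωB97M-V/def2-TZVP on geometries from B3LYP-D3(BJ)/def2-SVP in the gas phase and a barrier is counted from the complex of the two partners. For the whole step the calculation gives a -30.5 kcal/mol reaction energy in electronic energy with zero-point energy between the minima at the two ends of the path at ωB97M-V/def2-TZVP//B3LYP-D3(BJ)/def2-SVP in the gas phase. The climb to the saddle point comes out as a 24.9 kcal/mol barrier in electronic energy with zero-point energy above the complex of the two partners at ωB97M-V/def2-TZVP//B3LYP-D3(BJ)/def2-SVP in the gas phase. The blind forecast of 18.0 kcal/mol for the barrier in electronic energy with zero-point energy above the complex of the two partners at ωB97M-V/def2-TZVP//B3LYP-D3(BJ)/def2-SVP in the gas phase turned out 6.9 kcal/mol too low.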